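I start with the drawing: `CC[N+:7](=[CH2:2])[O-:5].CO/[CH:8]=[CH:6]/C>>CC[N:7]1[CH2:2][C@H:8](OC)[C@@H:6](C)[O:5]1`. N7 carries an ethyl group and a formal positive charge. O5 carries the formal negative charge and sits on N7. C2 is a methylene end, also on N7. In the other molecule, C8 bears a methoxy group and C6 bears a methyl group. Partner A is `[CH2:2]=[N+:7]([O-:5])CC`, which bears C2, O5 and N7, and partner B is `C/[CH:6]=[CH:8]/OC`, which bears C6 and C8. As drawn, from left to right, this step is a 1,3-dipolar cycloaddition of a nitrone to an alkene.

Now the bonds. C2-C8 forms. O5-C6 forms. C2-N7 drops to a single bond. C8-C6 drops to a single bond. The product is a five-membered ring. I have several open questions. How long are the new bonds at the transition state? Which partner gives electrons? How high is the climb? Where does the step end?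

I take the geometry now. The optimised structure has 2.12 Å for C2-C8 and 2.08 Å for O5-C6 at the transition state, with a single imaginary frequency of 478i cm-1. Next I fix my terms for bonding: the bond orders are of Wiberg's kind, in the IAO basis and the charges are IAO charges, at B3LYP-D3(BJ)/def2-SVP. How far has each new bond come? The calculation finds a bond order of 0.43 for C2-C8 at the transition state and a bond order of 0.37 for O5-C6. In terms of progress, C2-C8 stands at 44% of its change in bond order, and O5-C6 stands at 39% of its change in bond order. What of the bonds already present? I read a bond order of 1.33 for C2-N7, a bond order of 1.41 for C8-C6 and a bond order of 1.20 for N7-O5. Where does this point lie between the two ends? The transition state is central. And how does the path run? Along the path the bonds change in one stage.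

I turn to energies. Here the level is ωB97M-V/def2-TZVP//B3LYP-D3(BJ)/def2-SVP in the gas phase, energies are told in free energy (harmonic, 1 atm) and a barrier is measured from the complex of the two partners, save where something else is named. The transition state computed for this step is the endo one; the exo one lies lower in energy. Endo and exo go by the alkene's methyl group here, and not by its ether group. Which partner gives electrons? Partner B has given up 0.06 e of charge at the transition state, and partner A has taken up 0.06 e of charge at the transition state. On the orbital side, the gap from the HOMO of partner B to the LUMO of partner A at B3LYP-D3(BJ)/def2-SVP, 5.3 eV, is smaller than the gap from the HOMO of partner A to the LUMO of partner B at B3LYP-D3(BJ)/def2-SVP, 7.1 eV. How high is the climb? The calculation gives a 27.6 kcal/mol barrier in free energy (harmonic, 1 atm) above the complex of the two partners at ωB97M-V/def2-TZVP//B3LYP-D3(BJ)/def2-SVP in the gas phase. What does it cost to bend each partner into shape? The 20.1 kcal/mol of electronic energy to distort partner A, the 12.3 kcal/mol of electronic energy to distort partner B and the electronic interaction energy of -17.0 kcal/mol between them add up to the barrier of 15.4 kcal/mol in electronic energy above the separated molecules at B3LYP-D3(BJ)/def2-SVP in the gas phase. Where does the step end? I close with a reaction energy of -21.5 kcal/mol in free energy (harmonic, 1 atm) between the minima at the two ends of the path at ωB97M-V/def2-TZVP//B3LYP-D3(BJ)/def2-SVP in the gas phase.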